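Let us start with what you can read straight off the structures, and here is the reaction as drawn: `C[C:2](C)=[C:9]=O.CC(C(C)C)=[C:4]=[O:5]>>C/C(C(C)C)=[C:4]1/[C:2](C)(C)[C:9](=O)[O:5]1`. What sits on the reacting atoms? Take the partner that holds C2 and C9. C2 carries two methyl groups and is double-bonded to C9. C9 carries no group at all: its other double bond goes to an oxygen that has no label. Now take the other partner. C4 is double-bonded to O5, and O5 carries nothing else. C4 has no group of its own either, but next to it, joined by a double bond, stands a carbon that carries one methyl group and one isopropyl group. You therefore have two substituted carbons, C2 and the neighbour of C4, and the substitution differs between them: two methyl groups on a reacting atom in one partner, a methyl and an isopropyl group one atom away from the reacting atom in the other.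

As drawn, from left to right, this step is a [2+2] cycloaddition of two ketenes to a 4-alkylidene beta-lactone (the diketene type).

Which atoms join up? Two bonds form. C2-C4 is a new bond between the carbon with the two methyl groups and the central carbon of the other ketene. C9-O5 is a new bond between the central carbon of the first ketene and the oxygen of the other. What happens to the double bonds that these atoms started with? C2-C9 drops to a single bond, and C4-O5 drops to a single bond.

The product carries a four-membered ring of three carbons and one oxygen. Walk around it and you meet C4, C2, C9 and O5, and then you are back at C4. What does each of these atoms carry now? C2 holds its two methyl groups and has four carbon neighbours. C9 keeps the double bond to its unlabelled oxygen, which now stands outside the ring. O5 has become a ring oxygen, bound to two carbons. C4 keeps the double bond to the carbon with the methyl and isopropyl groups, and that double bond also stands outside the ring.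

Energies are electronic, at B3LYP-D3(BJ)/def2-SVP in the gas phase, counted from the complex of the two partners; how far a bond has come means the share made of its change in Wiberg bond order between the path's two ends. The step has a barrier of 28.2 kcal/mol and a reaction energy of -29.1 kcal/mol. The saddle point has C2-C4 at 1.90 Å (bond order 0.49) and C9-O5 at 2.28 Å (bond order 0.14). 32%: so far, on the mean, the two forming bonds have come at the saddle point; over 251 steps of the class, computed alike, the median is 33%, and the middle eight tenths run from 26% to 44%: this step lies inside that span. These steps split at their median reaction energy, -30.8 kcal/mol: the more downhill half has its saddle points at a median of 28%, the other half at 39%: in this class the bonds have come less far at the saddle points of the more downhill steps; this step is of the less downhill half. Three classes, computed alike and ordered by their median reaction energies, each with that median and, behind it, the median of how far the bonds have come at its saddle points: 149 steps of the kind a 1,3-dipolar cycloaddition of a nitrile imine to an alkyne: -107.9 kcal/mol, 15%; this step's own class, 251 steps: -30.8 kcal/mol, 33%; 34 steps of the kind a [2+2] cycloreversion of a beta-lactam to an alkene and an isocyanate: +13.8 kcal/mol, 66%. Over the steps of this step's class the bond in C2-C4's place is the further along at the saddle point in 97 of every 100, the one in C9-O5's place in 0; in 3 the two are level or no call can be made; in this step C2-C4 is the further along. Eight of ten or more of the steps of this step's class keep within 11 points of its median; allow for as much on a next step of the class; less far the more downhill that next step is.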